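Bonds to make and bonds to pare down, by label, in `C[C:7](C)=[CH:9]N.N[CH:6]=[O:3]>>C[C:7]1(C)[O:3][CH:6](N)[CH:9]1N`. The class of this step gathers steps that start from two molecules, drawn from a public data set and recomputed alike, in each of which, as here, a carbon-carbon bond forms, a carbon-oxygen bond forms, a carbon-carbon double bond becomes a single bond and a carbon-oxygen double bond becomes a single bond. In the steps of one class the same bonds change and the same ones share an atom; the members have at most 10 non-hydrogen atoms.

C9-C6 is one new bond and C7-O3 is the other. C7-C9 drops to a single bond, and C6-O3 drops to a single bond. Both of those are drawn double in the reactants.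

The molecule `C[C:7](C)=[CH:9]N` is an enamine with C7 and C9 as its alkene carbons. C7 carries two methyl groups, and C9 carries one hydrogen and an amino group. The molecule `N[CH:6]=[O:3]` is formamide, with C6 as the carbonyl carbon and O3 as the carbonyl oxygen. C6 also carries one hydrogen and an amino group. The pairing is crosswise: the amino-bearing alkene carbon C9 bonds to the carbonyl carbon C6, and the dimethyl carbon C7 bonds to the carbonyl oxygen O3. Both molecules are neutral as drawn, and all their atoms end up in one product.

At the saddle point the reacting atoms C6, O3, C7 and C9 form a ring of four atoms.

The product `C[C:7]1(C)[O:3][CH:6](N)[CH:9]1N` is an oxetane, and its four-membered ring is what is new. O3 is now the ring oxygen, bonded to C6 and C7, C7 now bears O3 along with its two methyl groups and C9, and C6 and C9 are now neighbouring ring carbons, each with its amino group and its hydrogen.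

Electronic energies in the gas phase, barriers from the separated molecules; both levels on geometries from B3LYP-D3(BJ)/def2-SVP. -6.0 kcal/mol: by so much this step's barrier moves from B3LYP/def2-SVP, 62.9 kcal/mol, to B3LYP-D3(BJ)/def2-SVP, 56.9 kcal/mol. Of its class 193 steps are computed alike: for them that move has a median of -5.7 kcal/mol, and eight of ten lie between -7.1 kcal/mol and -4.8 kcal/mol: this step lies inside that span. Take the barrier at B3LYP/def2-SVP of a next step computed alike and add the median of its class; the barrier at B3LYP-D3(BJ)/def2-SVP should lie within 1.4 kcal/mol of that: of the steps counted, eight of ten or more bear that out. With nothing added this step's barriers at B3LYP/def2-SVP and at B3LYP-D3(BJ)/def2-SVP lie 6.0 kcal/mol apart; the sum with the median, 57.2 kcal/mol, is 0.3 kcal/mol off, within the allowance. This step belongs to the 193 steps counted.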